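I look at what is drawn: `c1(cc(F)cc(c1-c1[c:5](nc2n(c1NC(C)C)ncn2)[Cl:9])F)F.c1c[n-:1]nc1>>c1nn2c(n1)n[c:5](c(-c1c(F)cc(cc1F)F)c2NC(C)C)-[n:1]1cccn1.[Cl-:9]`. The forecaster thought that C5 should be strongly activated. In kind, the step is an attack by an anion on an aromatic carbon that bears a halogen. I read the structures next. In the substrate C5 bears Cl9. In the pyrazolide N1 carries the formal negative charge. Two bonds change. C5-N1 forms and C5-Cl9 breaks. I note that and commit to it.

Now the reasoning on the barrier. The forecaster reasoned that the neighbouring ring nitrogen and the fused triazole should take up the incoming negative charge. It argued that the isopropylamino group would lower this activation somewhat. The forecaster judged the pyrazolide to be a delocalised, moderately soft anion and not a very hot nucleophile. It expected chloride to be a good leaving group. The forecaster reasoned that in the gas phase the anion would sit deeply bound to the substrate. It expected contacts with the amine hydrogen, the electron-poor ring and the aryl edge. It reasoned that much of this binding would have to be given up to reach C5. The forecaster concluded that the barrier should stand above those of bare, hot anions, and that the reaction would remain easy.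

Now the reasoning on the geometry. The forecaster reasoned that addition to the ring would be the main event. It expected a substantially formed but long C5-N1 bond at the saddle point. It expected C5-Cl9 to be moderately stretched, with the ring carbon puckering and chloride beginning to depart.

Time for the calculation. The source of both energies and geometries is a neural network potential, OrbMol v2. The measure is gas-phase electronic energy, from the two partners' complex.

I ask about the height. The calculation finds a 5.4 kcal/mol barrier. The blind guess of 11.0 kcal/mol for the barrier lies 5.6 kcal/mol over the calculated value. For the energy balance I write down a reaction energy that comes to -32.7 kcal/mol between the minima at either end, with the products still together as one complex. Just one starting arrangement and conformer of the partners was followed.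

On to the new bond. The saddle point has a C5-N1 separation of 2.04 Å at the saddle. The forecast of 1.85 Å for C5-N1 is 0.19 Å shorter than the calculated value. The product has C5-N1 measuring 1.41 Å at the product end of the path.

I want the electronic picture of the saddle point too. Bond orders (Wiberg) and charges are from GFN2-xTB. I record C5-N1 with a bond order of 0.36 at the saddle point, and beside it C5-Cl9 with a bond order of 0.92. I turn to the two partners. The pyrazolide has given up electron density at the transition state, and the substrate has taken up electron density at the saddle point.

One length remains, on the side of the chlorine. The reactant has a C5-Cl9 length of 1.74 Å at the path's start. The saddle point has a C5-Cl9 length of 1.78 Å at the saddle point. The guess of 2.05 Å for C5-Cl9 is 0.27 Å longer than the calculated value. The potential aims to copy ωB97M-V/def2-TZVPD. The energy of the saddle point was lowered by three tenths of a kcal/mol, a shift fitted to DFT on related steps.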